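Student: Looking at `Clc1ccccc1/[CH:1]=[CH:3]\[CH2:9][O:5][C:6]#[N:8]>>Clc1ccccc1[C@H:1]([N:8]=[C:6]=[O:5])[CH:3]=[CH2:9]`, which bonds have to be made and broken, and what margin do I keep on a further step of this kind?

Tutor: N8-C1 has to be made and O5-C9 has to be broken. As drawn, from left to right, this step is a [3,3]-sigmatropic rearrangement of an allylic cyanate or thiocyanate to an isocyanate or isothiocyanate. Take the left side first. The reactant is an open chain. Its cyano group, C6 triple-bonded to N8, is attached to O5, and O5 is joined to the methylene carbon C9. C9 is bonded to C3, C3 is double-bonded to C1, and C1 carries a benzene ring with a chlorine on the ring carbon next to the point of attachment. That ring and C9 stand cis across the double bond as drawn. Counting from N8 through C6, O5, C9 and C3 to C1 gives six atoms, and the new bond joins the two ends of that chain. Now the right side. The product has an isocyanate group bound through N8 to C1, and N8-C6, triple in the reactant, is a double bond here. C6-O5 rises to a double bond. C3-C1 drops to a single bond. C9-C3 rises to a double bond, with C9 as a methylene end. C1 now bears hydrogen, the chlorinated ring, N8 and C3, and it is drawn as a stereocentre.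

A reaction energy is the difference between the reactant and the product, each at its lowest located minimum; both levels are run on one set of geometries, from B3LYP-D3(BJ)/def2-SVP; electronic energies in the gas phase are used throughout. This step's reaction energy is -27.4 kcal/mol at B3LYP-D3(BJ)/def2-SVP and -24.5 kcal/mol at ωB97M-V/def2-TZVP; that is a shift of +2.9 kcal/mol. In this class, with 378 steps counted, the median shift is +5.6 kcal/mol, with eight of ten between +2.3 kcal/mol and +8.8 kcal/mol; among those counted, this step lies inside that span. Given a further step of the class, the class's rule gives that step's reaction energy at ωB97M-V/def2-TZVP as the one at B3LYP-D3(BJ)/def2-SVP plus 5.6 kcal/mol, allowing 3.3 kcal/mol, as far as that span reaches from the median; what the margin covers is the shift's spread among the counted steps, not the error of either level. This step by the rule: -27.4 kcal/mol plus 5.6 kcal/mol comes to -21.8 kcal/mol; at ωB97M-V/def2-TZVP the calculation gives -24.5 kcal/mol; the difference, 2.7 kcal/mol, is inside the margin.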